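Read from `C=CC[N+:9](=[CH2:8])[O-:2].CNC(=O)[CH:6]=[CH2:7]>>C=CC[N:9]1[CH2:8][CH2:7][C@@H:6](C(=O)NC)[O:2]1`, two bonds have to be made: C8-C7 forms and O2-C6 forms. Two double bonds pay for them: C8-N9 drops to a single bond and C7-C6 drops to a single bond. N9-O2 is drawn as a single bond on both sides of the arrow. One reactant, `C=CC[N+:9](=[CH2:8])[O-:2]`, is a nitrone: N9 carries a formal positive charge, a double bond to the methylene carbon C8 and an allyl group, and O2 carries a formal negative charge. The other reactant, `[CH2:7]=[CH:6]C(=O)NC`, is an acrylamide: C7 is its methylene end, and C6 bears the methylamide group. So the three atoms O2, N9 and C8 meet the two alkene carbons C6 and C7, with the ends paired as drawn: C8 joins the methylene end C7, and O2 joins C6, the carbon with the amide. What comes out is `C=CC[N:9]1[CH2:8][CH2:7][C@@H:6](C(=O)NC)[O:2]1`, an isoxazolidine, a five-membered ring of N9, C8, C7, C6 and O2. Both formal charges are gone in this product: N9 is a neutral ring nitrogen that still bears the allyl group, and C6 is a stereocentre that carries the amide. The carbon-carbon double bond of the allyl group is drawn unchanged, and so is the amide group. In the calculation the transition state is exo, with the amide carbonyl group s-cis to the reacting C7-C6 double bond, and the reacting atoms O2, N9, C8, C7 and C6 form a ring of five atoms there.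

Each number in a solvent rests on single points at the gas-phase geometries, in electronic energy at B3LYP-D3(BJ)/def2-SVP, and is set against the gas phase; the barrier is counted from the complex of the two partners; up to 0.5 kcal/mol counts as about the same. The calculation gives this cycloaddition a barrier of 10.4 kcal/mol in the gas phase. With the conductor-like model, acetonitrile lowers the barrier by 0.2 kcal/mol; toluene leaves it unchanged to the tenth of a kcal/mol: both count as about the same as in the gas phase. With SMD, acetonitrile lowers the barrier by 0.6 kcal/mol; toluene lowers it by 0.3 kcal/mol: the second counts as about the same as in the gas phase. For each solvent the two continuum models, the conductor-like one and SMD, give barriers within 0.5 kcal/mol of each other. The charges are IAO charges. The labelled atoms are O2, N9 and C8 of the nitrone and C6 and C7 of the acrylamide: at them C8-C7 forms, O2-C6 forms, C8-N9 drops to a single bond, C7-C6 drops to a single bond, and N9-O2, drawn single on both sides, is the fifth bond. The labelled atoms bear 0.26 e less charge, whatever its sign, at the transition state than at the reactant end of the path. In every 100 steps computed alike whose labelled atoms bear over 0.10 e less charge, signs aside, at the transition state, acetonitrile in the conductor-like model lowers the barrier in 31, raises it in 32 and leaves it about the same in 37: this step belongs to the 37 with about the same barrier; in SMD acetonitrile lowers this step's barrier.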